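Take the step as drawn: `C/[N:2]=[CH:7]/[CH:6]=[C:5](/c1ncco1)[CH3:9]>>C[NH:2]/[CH:7]=[CH:6]\[C:5](c1ncco1)=[CH2:9]`. What sits at the reacting atoms? N2 carries a methyl group and C7 one hydrogen; C6 also carries one hydrogen; C5 carries the methyl carbon C9 and an oxazole ring, joined through the ring carbon that lies between oxygen and nitrogen. The step drawn here, read from left to right, is a [1,5] sigmatropic shift of hydrogen from a methyl group, cis to the imine carbon and facing the lone pair of nitrogen, to the nitrogen of a 1-azadiene, giving a dienamine. You can read the reactant as a chain of two double bonds, C7-N2 and C5-C6, linked by the single bond C6-C7. Which bonds change? H9 moves from C9 to N2: H9-C9 breaks and H9-N2 forms. Along the chain, C7-N2 drops to a single bond, C6-C7 rises to a double bond, C5-C6 drops to a single bond, and C9-C5 rises to a double bond. What is new in the product? N2 now bears the former H9 beside its methyl group, and C9 is a methylene end on C5. Geometries from B3LYP-D3(BJ)/def2-SVP; on them electronic energies in the gas phase, barriers from the reactant at its lowest located minimum. +2.6 kcal/mol: by so much this step's barrier moves from B3LYP-D3(BJ)/def2-SVP, 27.5 kcal/mol, to B3LYP-D3(BJ)/def2-TZVP, 30.1 kcal/mol. Among the 193 steps of its class computed alike the median move is +1.8 kcal/mol; between +1.5 kcal/mol and +2.7 kcal/mol lie eight of ten: this step lies inside that span. Take what B3LYP-D3(BJ)/def2-SVP gives for the barrier of a next step computed alike, add the class's median, and the result estimates the B3LYP-D3(BJ)/def2-TZVP barrier within an allowance of 0.9 kcal/mol: the sum lay that near in eight of ten or more of the steps counted. With nothing added this step's barriers at B3LYP-D3(BJ)/def2-SVP and at B3LYP-D3(BJ)/def2-TZVP lie 2.6 kcal/mol apart; adding the median gives 29.3 kcal/mol and leaves 0.8 kcal/mol: within the allowance. The 193 steps counted do not include this step.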